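`[H]/[N:8]=[N:9]/C=C.C[CH:6]=[CH2:3]`

Let us start with what has to change. Two bonds have to form, H6-N9 and H3-N8, and two have to break, C6-H6 and C3-H3. On the board we have `[H]/[N:8]=[N:9]/C=C` meeting `[CH2:3]=[CH:6]C`. H6 leaves C6 for N9, and H3 leaves C3 for N8, all in the same step. C6 and C3 are neighbours, and so are N9 and N8. C6-C3 rises to a triple bond and N9-N8 drops to a single bond. That leaves us with `[CH:3]#[C:6]C` and `C=C[NH:9][NH2:8]`. At the saddle point the reacting atoms H6, N9, N8, H3, C3 and C6 form a ring of six atoms.

We have this saddle point and the minima on both sides of it as optimised at B3LYP-D3(BJ)/def2-SVP. Every other level we look at today is a single point on those geometries. What do we want to know? How high does the saddle point stand above the two separated molecules? How far does that number differ from level to level? And where do the two products lie relative to the two reactants at each level?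

The level is B3LYP-D3(BJ)/def2-SVP in the gas phase and the energies are given in electronic energy, unless something else is named; a barrier is counted from the separated molecules.

We take the shifts before the barriers themselves, and we begin with the dispersion term on its own. In the calculation, at B3LYP-D3(BJ)/def2-SVP, in electronic energy, the D3(BJ) dispersion term lowers the barrier, counted from the separated molecules, by 4.9 kcal/mol. Next on the board comes a change of both functional and basis set. For our saddle point, in electronic energy in the gas phase, the change from B3LYP-D3(BJ)/def2-SVP to M06-2X/def2-TZVP//B3LYP-D3(BJ)/def2-SVP raises the barrier, counted from the separated molecules, by 7.3 kcal/mol. The remaining change also replaces functional and basis set. Here the calculation finds that, in electronic energy in the gas phase, the change from B3LYP-D3(BJ)/def2-SVP to ωB97M-V/def2-TZVP//B3LYP-D3(BJ)/def2-SVP raises the barrier, counted from the separated molecules, by 9.5 kcal/mol.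

Now the barriers themselves, in the same order of levels. We write them in one column. As computed, with the saddle point and the minima on both sides kept as optimised at B3LYP-D3(BJ)/def2-SVP, the barrier in electronic energy above the separated molecules in the gas phase comes to 46.1 kcal/mol at B3LYP-D3(BJ)/def2-SVP, 51.0 kcal/mol at B3LYP/def2-SVP, 53.5 kcal/mol at M06-2X/def2-TZVP and 55.6 kcal/mol at ωB97M-V/def2-TZVP.

Now the reaction energies, which get a column of their own. The calculation starts us off with a 15.5 kcal/mol reaction energy in electronic energy between the separate, relaxed molecules of the two sides at B3LYP-D3(BJ)/def2-SVP in the gas phase. Beside it we write a 15.7 kcal/mol reaction energy in electronic energy between the separate, relaxed molecules of the two sides at B3LYP/def2-SVP//B3LYP-D3(BJ)/def2-SVP in the gas phase. Then comes an 11.1 kcal/mol reaction energy in electronic energy between the separate, relaxed molecules of the two sides at M06-2X/def2-TZVP//B3LYP-D3(BJ)/def2-SVP in the gas phase. The column ends with a 13.9 kcal/mol reaction energy in electronic energy between the separate, relaxed molecules of the two sides at ωB97M-V/def2-TZVP//B3LYP-D3(BJ)/def2-SVP in the gas phase.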